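When `C#[N+][NH-]` adds to `C=C(C)C=O`, which end of the alkene does each end of the dipole bond to, and how high is the barrier each way?

Begin with what the drawings show. In `[CH:4]#[N+:9][NH-:5]`, C4 carries one hydrogen and is joined to N9, which bears the positive charge, and N5 at the other end carries a hydrogen and the negative charge. In `C[C:3](C=O)=[CH2:2]`, C2 is a bare methylene, and C3 carries a methyl group and a formyl group.

Two orientations are open. In one, C4-C3 forms and N5-C2 forms, and we call this the substituted carbon at carbon path. Written with labels, it is `[CH:4]#[N+:9][NH-:5].C[C:3](C=O)=[CH2:2]>>C[C@:3]1(C=O)[CH:4]=[N:9][NH:5][CH2:2]1`. In the other, C4-C2 forms and N5-C3 forms, and we call this the substituted carbon at nitrogen path. Written with labels, it is `[CH:4]#[N+:9][NH-:5].C[C:3](C=O)=[CH2:2]>>C[C@@:3]1(C=O)[NH:5][N:9]=[CH:4][CH2:2]1`. In both, the double bond between C2 and C3 drops to a single bond, the triple bond between C4 and N9 drops to a double bond, and the product has a ring of five atoms.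

Now for what a forecaster expected from these drawings alone. The forecaster reasoned that C4 would be the nucleophilic end of the first molecule. It reasoned that C2 would be the electrophilic end of the second, since the carbonyl should pull density from the far end of the double bond. Joining C4 to C2 should pair those two ends. Charge building up at C3 would then sit next to the formyl group, which could delocalize it. The reverse orientation would leave that charge on the methylene, with the formyl group of no use. The forecaster also thought that a carbon-carbon bond would be harder to build at C3, since C3 ends up quaternary. The small nitrogen end should approach C3 more readily. The forecaster expected that the substituted carbon at nitrogen path would have the lower barrier, and it guessed a figure for the gap.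

The level is ωB97M-V/def2-TZVP//B3LYP-D3(BJ)/def2-SVP in the gas phase and the energies are given in electronic energy, unless something else is named; a barrier is counted from the separated molecules. On the ordering of the two barriers, the blind forecast that the substituted carbon at nitrogen path would have the lower barrier holds: the barrier in electronic energy above the separated molecules at ωB97M-V/def2-TZVP//B3LYP-D3(BJ)/def2-SVP in the gas phase on the substituted carbon at nitrogen path, 4.8 kcal/mol, is lower than that on the substituted carbon at carbon path, 5.9 kcal/mol. The blind forecast of 3.5 kcal/mol for the gap by which the substituted carbon at nitrogen path would lie below the other, both barriers taken in electronic energy above the separated molecules at ωB97M-V/def2-TZVP//B3LYP-D3(BJ)/def2-SVP in the gas phase, came out 2.4 kcal/mol too large.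

Now follow each path to its saddle point. At each transition state the reacting atoms form a ring of five atoms, and the carbonyl of the formyl group is s-trans to the reacting C2-C3 double bond. Bond orders are Wiberg bond orders in the IAO basis, at B3LYP-D3(BJ)/def2-SVP. Take the new bonds one at a time: C4-C3 has covered 22% of the way to its product bond order at the transition state of the substituted carbon at carbon path, and N5-C2 has covered 30% of the way to its product bond order. Turning to the rival orientation, C4-C2 has covered 29% of the way to its product bond order at the transition state of the substituted carbon at nitrogen path, and N5-C3 has covered 15% of the way to its product bond order.

Set the two barriers side by side, and the barrier in electronic energy above the separated molecules at ωB97M-V/def2-TZVP//B3LYP-D3(BJ)/def2-SVP in the gas phase of the substituted carbon at carbon path lies 1.1 kcal/mol above that of the substituted carbon at nitrogen path. The substituted carbon at nitrogen path is favoured over the substituted carbon at carbon path, of the paths computed.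

What about the overall progress at the two saddle points? The mean share of their change in bond order that the two forming bonds have made at the transition state of the substituted carbon at nitrogen path, 22%, and that at the transition state of the substituted carbon at carbon path, 26%, are about the same. As for their position along the path, the transition state is early in both paths. And how evenly do the two new bonds share the work? The synchronicity at the transition state of the substituted carbon at carbon path, 0.85, is larger than that at the transition state of the substituted carbon at nitrogen path, 0.69.

The two products come next: the reaction energy in electronic energy between the separate, relaxed molecules of the two sides at ωB97M-V/def2-TZVP//B3LYP-D3(BJ)/def2-SVP in the gas phase on the substituted carbon at nitrogen path, -65.4 kcal/mol, is lower than that on the substituted carbon at carbon path, -62.3 kcal/mol. Beside these stands one more pair of barriers: the barrier in electronic energy above the separated molecules at B3LYP-D3(BJ)/def2-SVP in the gas phase on the substituted carbon at nitrogen path, 0.7 kcal/mol, is lower than that on the substituted carbon at carbon path, 2.7 kcal/mol.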